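I read the drawing first: `C[C:7](N)([N:4]=O)[CH2:3][CH3:8]>>C[C:7](N)=[CH2:3].O=[N:4][CH3:8]`. C7 is a quaternary carbon. It carries a methyl group, an amino group, the nitroso nitrogen N4 and the methylene carbon C3. C3 holds the methyl carbon C8. On the product side I see two molecules, `C=C(C)N` and `CN=O`.

Now I list the bonds. C8-N4 forms. C3-C8 breaks. C7-N4 breaks. C7-C3 rises to a double bond. The four atoms C8, C3, C7 and N4 make a four-membered ring at the transition state. What moves from carbon to nitrogen is a whole methyl group.

What would one expect before any number? The forecaster reasoned that a saturated carbon could not hold its old and its new partner at once as a hydrogen could. It reasoned that neither the amino nor the nitroso lone pair could open a roomier ring. The forecaster therefore expected a very demanding climb.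

On the shape, the forecaster argued that the amino lone pair should support positive character building up on C7 while N4 departs. The forecaster thought that the nitroso group should be an easily expelled fragment. It reasoned that the methyl group would have to pivot over a long distance, so that the new bond to nitrogen should still be long. The forecaster expected the breaking bond to nitrogen to be considerably stretched, and it expected that cleavage to be the further advanced of the two.

Now I go to the geometry of the saddle point. The calculation gives C8-N4 at 2.12 Å and C3-C8 at 2.25 Å and C7-N4 at 1.94 Å at the transition state. For the new bond to nitrogen, the forecast of 2.15 Å for C8-N4 came out 0.03 Å too long, which counts as a hit. For the old bond to nitrogen, the forecast of 2.20 Å for C7-N4 came out 0.26 Å too long.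

Lengths alone do not tell me how far a bond has come. I need a second yardstick: by bond order is meant the Wiberg bond order in the IAO basis, by charge the IAO charge, at B3LYP-D3(BJ)/def2-SVP on the data set's geometries. On the forming bond, C8-N4 stands at 42% of its change in bond order at the transition state. On the two breaking bonds, C3-C8 stands at 61% of its change in bond order, and C7-N4 stands at 52% of its change in bond order. I set the two breaking bonds side by side: the bond order of C3-C8 at the transition state, 0.40, and that of C7-N4, 0.44, are about the same. For the bond that becomes the alkene, the calculation gives a bond order of 1.24 for C7-C3 at the transition state. On which of the two bonds to nitrogen has come further: the blind forecast that C7-N4 would be further along than C8-N4 at the transition state has the numbers leaning in its favour: they put C7-N4 ahead, though not by enough on every measure for a firm call.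

Is there charge on C7? The calculation puts 0.16 e on C7 at the transition state, and -0.43 e on C8.

Where does this picture stand between the two sides? On average, the three forming and breaking bonds have made 52% of their change in bond order on average. The calculation also gives a synchronicity of 0.91 at the transition state. On its position, the saddle point is central.

Only now the energies. A word on the convention: what follows is electronic energy at B3LYP-D3/TZVP in the gas phase wherever nothing else is named, with each barrier counted from the reactant as the data set optimised it on its own. The energies are the RGD1 data set's own, at B3LYP-D3/TZVP; the set assigned the saddle point to this reaction with a trained classifier and reports no path followed from it at a DFT level; bond orders and charges are ours, at B3LYP-D3(BJ)/def2-SVP on the data set's geometries. How high is the climb? The calculation gives a 64.4 kcal/mol barrier in electronic energy at B3LYP-D3/TZVP in the gas phase (above the reactant as the data set optimised it on its own). On that number, the blind forecast of 65.0 kcal/mol for the barrier in electronic energy at B3LYP-D3/TZVP in the gas phase (above the reactant as the data set optimised it on its own) came out 0.6 kcal/mol too high, which counts as a hit. How do the two sides compare? The calculation gives a reaction energy of 22.2 kcal/mol in electronic energy at B3LYP-D3/TZVP in the gas phase (between the molecules of the two sides, each as the data set optimised it on its own). For the way back, the calculation gives a 42.2 kcal/mol reverse barrier in electronic energy at B3LYP-D3/TZVP in the gas phase (above the separate products, each as the data set optimised it on its own).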